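The forecaster reasoned that the two trifluoromethyl groups would make the alkyne strongly electron-poor. Here is the drawing it was looking at, written across our board: `CC(=O)c1ccc(/[CH:8]=[S+:5]/[O-:2])cc1.FC(F)(F)[C:4]#[C:3]C(F)(F)F>>CC(=O)c1ccc([C@@H:8]2[S:5][O:2][C:3](C(F)(F)F)=[C:4]2C(F)(F)F)cc1`. As drawn, from left to right, this step is a 1,3-dipolar cycloaddition of a sulfine (a thiocarbonyl oxide) to an alkyne. Partner A is `CC(=O)c1ccc(/[CH:8]=[S+:5]/[O-:2])cc1`, which bears O2, S5 and C8, and partner B is `FC(F)(F)[C:4]#[C:3]C(F)(F)F`, which bears C3 and C4.

Let us walk through the drawing slowly. On the left, C8 carries a hydrogen and an aryl ring with an acetyl group on it, and C8 is double-bonded to S5, which bears a formal positive charge. O2 hangs on S5 with a formal negative charge. C3 and C4 are joined by a triple bond, and each of them holds a trifluoromethyl group. On the right, C8 is bonded to C4, O2 is bonded to C3, and a five-membered ring of C8, S5, O2, C3 and C4 stands closed. Two bonds form, C8-C4 and O2-C3. C8-S5 drops to a single bond, and C4-C3 is drawn double in the product.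

Now we follow the forecaster from these structures. It reasoned that the filled orbital of the dipole would donate into the empty orbital of the alkyne. It argued, probably mistakenly, that C8 would carry the larger coefficient of that filled orbital and would be the more nucleophilic end, which in this sulfine is more likely the oxygen. The oxygen terminus should be harder and, on that premise, less involved in the first contact. The forecaster expected C8-C4 to be clearly more advanced than O2-C3 at the transition state. The acetyl group should withdraw some density from C8 and slow the step slightly. The forecaster judged that the alkyne would be reactive enough to offset that. The forecaster concluded that a strongly exothermic ring closure would come early along the path, with both forming bonds still long. It guessed a barrier and a length for each forming bond.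

We take these one at a time, beginning with the path itself. Here the path has a single stage, and its saddle point has a single imaginary frequency of 325i cm-1.

Before any energy goes on the board, we note that unless something else is named, an energy here is an electronic energy at ωB97M-V/def2-TZVP on geometries from B3LYP-D3(BJ)/def2-SVP in the gas phase, and a barrier is counted from the separated molecules. Across the whole step we write down a reaction energy in electronic energy between the separate, relaxed molecules of the two sides at ωB97M-V/def2-TZVP//B3LYP-D3(BJ)/def2-SVP in the gas phase that comes to -59.0 kcal/mol. For the saddle point itself the calculation gives an 11.7 kcal/mol barrier in electronic energy above the separated molecules at ωB97M-V/def2-TZVP//B3LYP-D3(BJ)/def2-SVP in the gas phase. The blind forecast of 16.0 kcal/mol for the barrier in electronic energy above the separated molecules at ωB97M-V/def2-TZVP//B3LYP-D3(BJ)/def2-SVP in the gas phase lies 4.3 kcal/mol over the calculated value.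

Next we put the ruler on the two forming bonds. Between the two carbons, the optimised structure has a C8-C4 distance of 2.38 Å at the transition state. The forecast of 2.15 Å for C8-C4 is 0.23 Å shorter than the calculated value. Across the oxygen side we read an O2-C3 distance of 2.00 Å. For this contact, the forecast of 2.35 Å for O2-C3 is 0.35 Å longer than the calculated value. Then come a C8-C4 distance of 1.52 Å at the product end of the path and an O2-C3 distance of 1.34 Å.

How far has the bonding moved at the saddle point? Charges are IAO charges and bond orders are Wiberg bond orders in the IAO basis, at B3LYP-D3(BJ)/def2-SVP. The two forming bonds carry a bond order of 0.25 for C8-C4 at the transition state and a bond order of 0.34 for O2-C3. The bonds of the starting molecules stand at a bond order of 1.35 for C8-S5, a bond order of 2.42 for C4-C3 and a bond order of 1.14 for S5-O2. Counted as progress, C8-C4 has made 25% of its change in bond order, and O2-C3 has made 30% of its change in bond order. The forecast that C8-C4 would be clearly more advanced than O2-C3 does not hold. The two forming bonds have made 27% of their change in bond order on average, with a synchronicity of 0.91 at the transition state. As to the position along the path, the blind forecast that the transition state would be early holds: the saddle point is early.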